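`C[C:4](/C(N)=C\O)=[O:8].[CH4:2]`

C4-C2 and O8-H2 are the bonds to be made, and C2-H2 is the bond to be broken, in `C[C:4](/C(N)=C\O)=[O:8].[CH4:2]>>C[C:4](/C(N)=C\O)([OH:8])[CH3:2]`. The steps of one class all share one pattern of changing bonds between the same elements; in this step a carbon-carbon bond forms, a hydrogen-oxygen bond forms, a carbon-hydrogen bond breaks and a carbon-oxygen double bond becomes a single bond; the members are steps that start from two molecules, taken from a public data set and computed anew. The class takes in which changing bonds share an atom and leaves out all else in a structure; in size the members go up to 10 non-hydrogen atoms.

The molecule on the left is a ketone. Its carbonyl carbon, C4, carries a methyl group and a double bond to O8, and its remaining bond runs to an alkene carbon. That alkene carbon bears an amino group, and the other carbon of the double bond bears a hydroxyl group and one hydrogen. O8 carries no hydrogen in the ketone, and C4 carries none either. The molecule on the right is methane, whose carbon C2 carries H2 and three further hydrogens. Methane has no group beyond its hydrogens, so the carbon that reaches C4 is a methyl carbon once H2 has left it. H2 passes from C2 to O8 in the same step, and C4-O8 drops to a single bond. At the saddle point, C4, O8, H2 and C2 are the reacting atoms of a ring of four atoms. The product is a tertiary alcohol: C4 now bears two methyl groups, the alkene carbon and a hydroxyl group made of O8 and the former H2.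

The two barriers told here count from the separated molecules; in this class two molecules meet at the saddle point; all at B3LYP-D3(BJ)/def2-SVP in the gas phase, the geometries and harmonic frequencies too. At absolute zero the vibrations still hold energy, the zero-point energy; its change up to the saddle point corrects the electronic barrier. With zero-point energy the barrier of this step reads 87.4 kcal/mol, in electronic energy 89.3 kcal/mol: they differ by the correction, -1.9 kcal/mol. Counted over 86 of the class's steps, the correction has a median of -2.0 kcal/mol; the middle four fifths reach from -2.9 kcal/mol to -1.0 kcal/mol; the step told here lies inside that range. With 2.0 kcal/mol taken off, the electronic barrier met the barrier with zero-point energy within 1.0 kcal/mol in at least four of five counted steps; the same serves for a further step of the class. 89.3 kcal/mol less 2.0 kcal/mol leaves 87.3 kcal/mol; computed: 87.4 kcal/mol; the gap, 0.1 kcal/mol, lies inside the margin.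

How often such an estimate holds was counted on some computed cases of the class; for further cases it may hold less often.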